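`COC(=O)[CH:8]=[N+:9]=[N-:3].c1coc([C:2]#[CH:6])n1>>COC(=O)[C@H:8]1[N:9]=[N:3][C:2](c2ncco2)=[CH:6]1`

`COC(=O)[CH:8]=[N+:9]=[N-:3].FC(F)[C:2]#[CH:6]>>COC(=O)[C@@H:8]1[N:9]=[N:3][C:2](C(F)F)=[CH:6]1`

As drawn, from left to right, either reaction is a 1,3-dipolar cycloaddition of a diazo compound to an alkyne.

The single change between the two structures lies on C2 of the alkyne: the oxazol-2-yl member carries there a five-membered ring of three carbons, one oxygen and one nitrogen, joined through the ring carbon between oxygen and nitrogen, and the difluoromethyl member carries a carbon with two fluorines and one hydrogen. C2 is itself a reacting atom: the changed group sits directly on an atom that gains a bond. The other alkyne carbon, C6, is terminal and bears a hydrogen. The diazo partner is the same in both members: methyl diazoacetate, in which C8 bears one hydrogen and the methyl ester group, N9 stands in the middle of the chain with a formal positive charge, and N3 ends it with a formal negative charge. In both reactions two bonds form, C8-C6 and N3-C2, and no bond breaks. C8-N9 drops to a single bond, and C6-C2 goes from triple to double. Each product is a five-membered ring of C8, N9, N3, C2 and C6, with N9 and N3 joined by a double bond; C8 keeps its hydrogen and ester group, and C2 holds the oxazol-2-yl or difluoromethyl group.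

The geometries come from B3LYP-D3(BJ)/def2-SVP for both levels; gaps of 1.0 kcal/mol or less are left uncalled; electronic energy and the gas phase apply to every barrier here; the two barriers have the same kind of zero: the separated molecules. The oxazol-2-yl member comes to a barrier of 13.9 kcal/mol at B3LYP-D3(BJ)/def2-SVP, the difluoromethyl member to one of 12.7 kcal/mol: the two lie 1.2 kcal/mol apart, and the difluoromethyl member has the lower barrier. At ωB97M-V/def2-TZVP the calculation gives 17.4 kcal/mol for the oxazol-2-yl member and 16.1 kcal/mol for the difluoromethyl member: the two lie 1.3 kcal/mol apart, and the difluoromethyl member has the lower barrier. Between B3LYP-D3(BJ)/def2-SVP and ωB97M-V/def2-TZVP the two barriers move by +3.5 kcal/mol (the oxazol-2-yl member) and +3.4 kcal/mol (the difluoromethyl member); taken as the difluoromethyl member's barrier less the oxazol-2-yl member's, the gap is -1.2 kcal/mol at B3LYP-D3(BJ)/def2-SVP and -1.3 kcal/mol at ωB97M-V/def2-TZVP, a move of 0.1 kcal/mol. Taking the counted pairs of the class together, 327 pairs of 313 reactions, by size, the median move is 3.5 kcal/mol for a barrier and 0.4 kcal/mol for a gap, and eight gaps of ten move by 1.1 kcal/mol or less; of the 226 pairs whose gap is called at B3LYP-D3(BJ)/def2-SVP, the order at ωB97M-V/def2-TZVP is the same in 209, the reverse in 4 and too close to call in 13; the count takes in this pair too. As for a further pair of this class, take the gap at B3LYP-D3(BJ)/def2-SVP as the estimate of the gap at ωB97M-V/def2-TZVP, usually to within 1.1 kcal/mol; against a gap's 0.4 kcal/mol, a barrier's own median move is 3.5 kcal/mol: twice as much or more; how true either level is lies outside these numbers. This pair's own move of the gap, 0.1 kcal/mol, lies within the 1.1 kcal/mol that covers eight cases of ten; and the order stands: the lower barrier is the difluoromethyl member's at B3LYP-D3(BJ)/def2-SVP and at ωB97M-V/def2-TZVP.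

How often such an estimate holds was counted on some computed cases of the class; for further cases it may hold less often.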